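Look at `CN1C[C@H:4]1[C:1]#[N:3]>>CN1C[C@H:4]1[N+:3]#[C-:1]` and ask which bonds have to be made and broken: C4-N3 forms and C4-C1 breaks. The steps of one class all share one pattern of changing bonds between the same elements; in this step a carbon-nitrogen bond forms and a carbon-carbon bond breaks; the members are steps that start from one molecule, taken from two public data sets and computed anew. In the steps of one class the same bonds change and the same ones share an atom; the members have at most 10 non-hydrogen atoms. What is the reactant? You have an aziridine, a three-membered ring of one nitrogen and two carbons, with a methyl group on the ring nitrogen. One ring carbon is a methylene; the other is C4, and that is where both bond changes meet. What sits at C4? It carries one hydrogen, the ring nitrogen, the ring methylene and a cyano group attached through C1. Within that cyano group, C1 and N3 share a triple bond, N3 is the terminal atom, and neither atom has a formal charge. Now the product: what is new in it? C4 carries N3 where it carried C1, and you are looking at an isocyanide. N3 bears a formal positive charge and stands between C4 and C1, while C1 is now the terminal atom and bears a formal negative charge. In this class one molecule passes through the saddle point; level, geometries and harmonic frequencies: B3LYP-D3(BJ)/def2-SVP, gas phase; both barriers count from the minimum at the reactant end of the path. No vibration is ever at rest; what all of them keep at absolute zero is the zero-point energy, and its change enters the barrier. With zero-point energy the barrier of this step reads 59.9 kcal/mol, in electronic energy 61.9 kcal/mol: they differ by the correction, -2.0 kcal/mol. 250 of this class's steps give a median correction of -2.1 kcal/mol; their middle four fifths span -3.1 kcal/mol to -1.7 kcal/mol; the step told here lies inside that range. To estimate a further step of this class, take 2.1 kcal/mol off its electronic barrier and expect to be within 1.0 kcal/mol, as for at least four in five counted steps. Applied here the rule yields 59.8 kcal/mol, the calculation 59.9 kcal/mol; that leaves 0.1 kcal/mol, which is inside the margin.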